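Note to self on the amino shift that closes an aziridine. On first seeing the structures, the forecaster pictured a migrating amino group combined with a ring closure, all in one go. The forecaster reasoned that the amino nitrogen would have to bridge the two carbons while the imine nitrogen folds back onto the aminal carbon. It reasoned that a carbon-nitrogen single bond would have to be partly given up while new carbon-nitrogen bonds are built into a three-membered ring, and that no cheaper route would be open. The forecaster thought the second amino group on the aminal carbon could help somewhat with positive character as the migrating group leaves, and that the amide group could take up some electron density. Even so, the barrier was expected to come out large. For the geometry, the forecaster pictured the migrating nitrogen roughly midway, with its old bond to carbon stretched. The ring-closing contact was expected to be still rather long, since the forecaster thought the aminal carbon would be only partly rehybridized at that point. With bonds neither mostly made nor mostly broken, a central transition state was expected.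

Now the structures themselves, for reference. The reactant is `[H]/[N:1]=[C:9](\C(N)=O)[CH:5](N)[NH2:7]`. C9 carries the imine nitrogen N1, the amide group and C5. C5 carries two amino groups, one of which is N7. The product is `NC(=O)[C:9]1([NH2:7])[NH:1][CH:5]1N`, in which C9, N1 and C5 make up a three-membered ring and N7 sits on C9. Read off the drawings: C5-N7 breaks, C9-N7 forms, C5-N1 forms. The reacting atoms C9, N1, C5 and N7 form a ring of four atoms at the saddle point.

Geometry next. The bond that has to go starts from a C5-N7 distance of 1.48 Å at the reactant end of the path. At the optimised saddle point I find a C5-N7 distance of 2.25 Å at the transition state. On this distance, the forecast of 2.05 Å for C5-N7 came out 0.20 Å too short. The ring-closing contact shows a C5-N1 distance of 2.32 Å, against a C5-N1 distance of 1.47 Å at the product end of the path. The blind forecast of 1.95 Å for C5-N1 at the transition state came out 0.37 Å too short. The new bond of the migrating nitrogen has a C9-N7 distance of 1.69 Å. The saddle point carries a single imaginary frequency of 426i cm-1, and C9-N7 makes up 84% of the stretching of the three forming and breaking bonds in the imaginary mode.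

How far has each bond come? A convention for later: bond orders are Wiberg bond orders in the IAO basis and charges are IAO charges, at B3LYP-D3(BJ)/def2-SVP. By that measure C5-N7 stands at 73% of its change in bond order at the transition state, and C9-N7 stands at 56% of its change in bond order. For the ring closure, C5-N1 stands at 4% of its change in bond order. As an overall figure, the three forming and breaking bonds have made 44% of their change in bond order on average. Regarding where the saddle point lies, the blind forecast that the transition state would be central holds: the transition state is central. As for the sequence of the ring closure, along the path C5-N1 lags behind C5-N7, and the path runs in one stage.

A look at the imine nitrogen: the charges are -0.41 e on N1 at the reactant end of the path and -0.70 e on N1 at the transition state.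

Energies come at the end. Convention again: barriers are counted from the minimum at the reactant end of the path; unless something else is named they are given in electronic energy, in the gas phase, at ωB97M-V/def2-TZVP//B3LYP-D3(BJ)/def2-SVP. Between the two ends the calculation gives a 1.5 kcal/mol reaction energy in electronic energy between the minima at the two ends of the path at ωB97M-V/def2-TZVP//B3LYP-D3(BJ)/def2-SVP in the gas phase. Checking the functionals one by one, I note a barrier in electronic energy above the minimum at the reactant end of the path at B3LYP-D3(BJ)/def2-SVP in the gas phase that comes to 50.0 kcal/mol. Then there is a barrier in electronic energy above the minimum at the reactant end of the path at M06-2X/def2-TZVP//B3LYP-D3(BJ)/def2-SVP in the gas phase that comes to 52.7 kcal/mol. The reference value is a barrier in electronic energy above the minimum at the reactant end of the path at ωB97M-V/def2-TZVP//B3LYP-D3(BJ)/def2-SVP in the gas phase that comes to 52.2 kcal/mol. For this height, the blind forecast of 52.0 kcal/mol for the barrier in electronic energy above the minimum at the reactant end of the path at ωB97M-V/def2-TZVP//B3LYP-D3(BJ)/def2-SVP in the gas phase came out 0.2 kcal/mol too low, which counts as a hit.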